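`C[C:6]1=[C:1](C#N)[C@@H:7]2[C:4](Cl)=[CH:8][C@H:5]1[CH2:9][CH2:2]2>>C[c:6]1[cH:5][cH:8][c:4](Cl)[cH:7][c:1]1C#N.[CH2:2]=[CH2:9]`

`C[C:4]1=[CH:8][C@H:5]2[CH2:9][CH2:2][C@@H:7]1[C:1](C#N)=[C:6]2C>>C[c:4]1[cH:7][c:1](C#N)[c:6](C)[cH:5][cH:8]1.[CH2:2]=[CH2:9]`

One class holds both reactions shown: taken from left to right as drawn, either one is a retro-Diels-Alder loss of an alkene from a bicyclooctadiene to an arene.

The single change between the two structures is the group on C4: a chlorine atom in the chloro member, a methyl group in the methyl member. On the left-hand side of each reaction stands one bicyclic molecule, in which the bridgehead atoms C5 and C7 are linked by the two-carbon bridge of C9 and C2. On the right-hand side stand two molecules: ethene, and an arene that bears the cyano group on C1, a methyl group on C6 and the changed group on C4. In both reactions two bonds break, C5-C9 and C7-C2, and neither is present on the right-hand side. C2-C9 rises to a double bond in ethene. The atoms C1, C4, C5, C6, C7 and C8 make up the arene ring. C5-C8, C5-C6, C4-C7 and C7-C1, drawn single on the left-hand side, gain double-bond character, while C8-C4 and C1-C6, drawn double there, become arene ring bonds. The changed group sits on C4, an atom of two of these ring bonds, and next to C7, one end of the broken C7-C2 bond.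

Reactants and products keep the structures optimised at B3LYP-D3(BJ)/def2-SVP, where their harmonic frequencies are computed as well; for both members the reaction energy is taken between the separate, relaxed molecules of the two sides, right-hand side less left-hand side; neither the level nor the medium changes: each number is a reaction energy at B3LYP-D3(BJ)/def2-SVP in the gas phase; lower means more negative or less positive, and a lower member is named only where the two differ by more than 1.0 kcal/mol; free energy is meant at 298.15 K, with each molecule as an ideal gas at 1 atm; both reactions split one molecule into two; the entropy gained with the new free motion enters only the free energy, with a minus sign.

The chloro member has a reaction energy of 3.8 kcal/mol in electronic energy, the methyl member one of 3.9 kcal/mol; the two differ by 0.1 kcal/mol: too close to call.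

In free energy, -13.2 kcal/mol is computed as the reaction energy of the chloro member, -14.7 kcal/mol as that of the methyl member; the two differ by 1.5 kcal/mol, with the methyl member the lower.

The methyl member's reaction energy less the chloro member's equals the energy of an exchange on paper, in which the methyl member's reaction runs forwards and the chloro member's backwards.

From electronic energy to free energy, -17.0 kcal/mol is the shift of the chloro member's reaction energy and -18.6 kcal/mol that of the methyl member's; the difference reads +0.1 kcal/mol in electronic energy and -1.5 kcal/mol in free energy and so changes by 1.6 kcal/mol.

From 62 reactions of this class 62 pairs were formed and counted: this change of the kind of energy shifts a reaction energy by 16.3 kcal/mol and the difference within a pair by 0.2 kcal/mol, median sizes; in eight pairs out of ten the difference changes by at most 0.6 kcal/mol; 26 pairs can be ranked in electronic energy, and in free energy the ranking is unchanged in 24, reversed in none and lost, as too close, in 2; this pair is one of the pairs counted for the class.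

On a further pair from this class, take the difference in free energy to be its value in electronic energy: within 0.6 kcal/mol of that value eight times out of ten; the lower member stays the lower in 24 of 26 pairs that can be ranked; a difference changes by 0.2 kcal/mol in the median, a reaction energy on its own shifts by 16.3 kcal/mol: at least twice as much; the 0.6 kcal/mol reflects how the differences scatter, not how accurate the harmonic treatment is.

Held against that rule, this pair's difference changes by 1.6 kcal/mol, outside the rule's 0.6 kcal/mol; the call is too close in electronic energy; in free energy the lower reaction energy belongs to the methyl member.

How often such an estimate holds was counted on some computed cases of the class; for further cases it may hold less often.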